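`C[S@:4](=O)[O:9][CH2:5][C:6](c1ccccc1F)=[CH2:2]`

Five atoms form the ring at the transition state in which the bonds change: S4, O9, C5, C6 and C2. The step as drawn is `C[S@:4](=O)[O:9][CH2:5][C:6](c1ccccc1F)=[CH2:2]>>C[S@@:4](=O)([CH2:2][C:6](c1ccccc1F)=[CH2:5])=[O:9]`. The step drawn here, read from left to right, is a [2,3] rearrangement of an allyl sulfinate to an allyl sulfone.

Start with the left side. S4 carries a methyl group, a doubly bonded oxygen and O9, and O9 leads to the methylene carbon C5. C5 is joined to C6, which bears a phenyl ring with a fluorine next to its point of attachment, and C6 has a double bond to the end carbon C2. On the right, S4 is bonded to C2, and C5 has become the methylene end of the double bond. So one bond forms, C2-S4, and one breaks, C5-O9. C2-C6 drops to a single bond and C6-C5 rises to a double bond. O9 remains on S4, and O9-S4 rises to a double bond.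

That leaves several open questions. How long are the two reacting bonds at the saddle point? Does the carbon-oxygen bond go first, does the carbon-sulfur bond form first, or do they move in step? And what happens to the charge on the two atoms that stay bonded, O9 and S4?

The bond orders are of Wiberg's kind, in the IAO basis and the charges are IAO charges, at B3LYP-D3(BJ)/def2-SVP. The optimised saddle point has lengths of 2.49 Å for C2-S4 and 2.01 Å for C5-O9 at the transition state. The carbon-oxygen bond starts out with C5-O9 at 1.43 Å at the reactant end of the path, and the new carbon-sulfur bond ends with C2-S4 at 1.83 Å at the product end of the path. In terms of progress, C2-S4 stands at 32% of its change in bond order at the transition state, and C5-O9 stands at 59% of its change in bond order. Along the path C2-S4 lags behind C5-O9. For the balance between the two bonds, the calculation reports a synchronicity of 0.71 at the transition state. The allyl part of the ring shows a C2-C6 bond order of 1.45 at the transition state and a C6-C5 bond order of 1.37.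

On the charges, O9 carries -0.57 e on O9 at the reactant end of the path and -0.74 e on O9 at the transition state. S4 holds 1.24 e on S4 at the reactant end of the path and 1.45 e on S4 at the transition state.

Where does this point lie between the two ends? The two forming and breaking bonds have made 46% of their change in bond order on average, and this is a central transition state. The path has a single stage.

Now the energies. The setting, unless another is named: electronic energy, ωB97M-V/def2-TZVP//B3LYP-D3(BJ)/def2-SVP, the gas phase; a barrier is measured from the minimum at the reactant end of the path. How high is the climb to the saddle point? The calculation gives a barrier of 35.0 kcal/mol above the minimum at the reactant end of the path, in electronic energy at ωB97M-V/def2-TZVP//B3LYP-D3(BJ)/def2-SVP in the gas phase. And where does the step end, once the sulfone on the right is reached? The path closes with a reaction energy between the minima at the two ends of the path, in electronic energy at ωB97M-V/def2-TZVP//B3LYP-D3(BJ)/def2-SVP in the gas phase that comes to -11.8 kcal/mol.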